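Student: Which bonds have to be made and broken in `CC[N+:5](=[CH2:1])[O-:8].C/[CH:6]=[N:9]/C>>CC[N:5]1[CH2:1][N:9](C)[C@@H:6](C)[O:8]1`, and what stands on each side of this step?

Tutor: Two bonds have to be made, C1-N9 and O8-C6, while C1-N5 drops to a single bond and N9-C6 drops to a single bond. The step drawn here, read from left to right, is a 1,3-dipolar cycloaddition of a nitrone to an imine. The left side holds two molecules. In the nitrone, C1 is a methylene end, N5 bears a formal positive charge and an ethyl group, and O8 bears a formal negative charge. In the imine, C6 carries a methyl group and a hydrogen, N9 carries a methyl group, and these two methyl groups are drawn on opposite sides of the double bond. The right side holds one neutral molecule, a five-membered ring with the atoms N5, C1, N9, C6 and O8 in that order. C6 is a stereocentre in this ring, drawn with one defined configuration.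

For both reaction energies the reactant side's energy is taken off the product side's: a difference between the separate, relaxed molecules of the two sides; a single level serves throughout, B3LYP-D3(BJ)/def2-SVP in the gas phase, for geometries and harmonic frequencies too; in this class two molecules become one; 298.15 K, every species an ideal gas at 1 atm. A correction of +17.5 kcal/mol leads from this step's reaction energy of -22.8 kcal/mol in electronic energy to -5.3 kcal/mol in free energy. Two molecules end as one, so free motion has turned into vibration: the entropy term alone comes to +14.4 kcal/mol; the remaining +3.1 kcal/mol of the correction comes from zero-point energy and thermal enthalpy. Across all classes, over 22,021 computed steps in which two molecules become one (none larger than 28 non-hydrogen atoms), the corrections centre on a median of +18.1 kcal/mol, with four in five between +16.1 kcal/mol and +19.7 kcal/mol; a step of an unknown class can go by this: add 18.1 kcal/mol to its electronic reaction energy, give or take 2.0 kcal/mol. The margin is too narrow for some kinds of joining, though, whose correction is only about 15 kcal/mol. In this one class 73 steps are counted: median correction +17.6 kcal/mol, four fifths of them between +17.0 kcal/mol and +18.6 kcal/mol; this step's own correction lies inside that range. Knowing the class sharpens the estimate: add 17.6 kcal/mol to the electronic reaction energy of a further step to reach the one in free energy, margin 1.0 kcal/mol (how far that range reaches from its median); the margins told here describe the correction's spread, not the reaction energy's accuracy. The coarser rule, worked on this step, gives -4.7 kcal/mol where the calculation has -5.3 kcal/mol: 0.6 kcal/mol apart, inside the coarser rule's margin of 2.0 kcal/mol. By the class's median, -22.8 kcal/mol plus 17.6 kcal/mol, the estimate for this step is -5.2 kcal/mol: a gap of 0.1 kcal/mol to the computed -5.3 kcal/mol, inside the class's margin of 1.0 kcal/mol; on this step the class's rule is the closer of the two.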